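`O=[CH:2][NH:4][CH2:6]CO`

A formyl group sits on N4, and next to that nitrogen stands C6, a methylene carbon that bears a hydroxymethyl group: `O=[CH:2][NH:4][CH2:6]CO>>O=[CH2:2].[H]/[N:4]=[CH:6]/CO`. A class here gathers steps in which the same bonds change; in this step a carbon-hydrogen bond forms, a carbon-hydrogen bond breaks, a carbon-nitrogen bond breaks and a carbon-nitrogen single bond becomes a double bond; its fellow members are steps that start from one molecule, from two public data sets, recomputed here. Membership goes by the changing bonds and by which of them share an atom, not by what else the molecule bears; the largest member has 10 non-hydrogen atoms.

What is the starting molecule? `O=[CH:2][NH:4][CH2:6]CO` is an open-chain formamide whose nitrogen bears a hydroxyethyl group. C2 is the formyl carbon, with its oxygen and one hydrogen. N4 bears one hydrogen and links C2 to C6. C6 bears H6, another hydrogen and the hydroxymethyl carbon, and that carbon bears the hydroxyl group at the end of the chain.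

Which bonds change? The hydrogen H6 is the one atom that changes partners: the C6-H6 bond breaks and the new C2-H6 bond forms. The N4-C2 bond breaks as well, which parts the formyl carbon from the nitrogen. The C6-N4 bond rises to a double bond. At the saddle point, the reacting atoms C2, N4, C6 and H6 form a ring of four atoms.

What comes out? Two molecules stand on the product side. `[CH2:2]=O` is formaldehyde, where C2 now bears the former H6. `[H]/[N:4]=[CH:6]/CO` is an imine, and what is new in it is the double bond C6-N4; N4 is left with one hydrogen, and C6 with one hydrogen and the hydroxymethyl group.

The two barriers are taken from the minimum at the reactant end of the path; one level serves throughout, B3LYP-D3(BJ)/def2-SVP, for geometries and harmonic frequencies too; free energies are for an ideal gas at 1 atm, 298.15 K; in this class one molecule passes through the saddle point. A Gibbs free energy of activation adds to the electronic barrier the changes in zero-point energy, thermal enthalpy and, times minus the temperature, entropy. This step has an electronic barrier of 87.6 kcal/mol; in free energy it stands at 84.0 kcal/mol: a correction of -3.6 kcal/mol. The class is counted over 83 steps: their median correction is -3.5 kcal/mol, and four in five of them fall between -5.1 kcal/mol and -2.4 kcal/mol; the step told here lies inside that range. To estimate a further step of this class, take 3.5 kcal/mol off its electronic barrier and expect to be within 1.6 kcal/mol, as for at least four in five counted steps. The rule's answer for this step is 84.1 kcal/mol, the calculated barrier 84.0 kcal/mol; they part by 0.1 kcal/mol: inside the margin.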